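How high is the barrier for `c1(c[nH][c:1]([O-:2])n1)C(c1cccs1)=O.[CH2:6]([Br:7])c1ccc(F)cc1>>Fc1ccc([CH2:6][O:2][c:1]2nc(C(=O)c3cccs3)c[nH]2)cc1.[Br-:7]`, and how long are O2-C6 and C6-Br7 at the saddle?

The forecaster pictured O2 attacking C6 from the back with bromide leaving in the same act. Its next thought went to the nucleophile. The forecaster judged that O2 would be no bare oxygen anion, with its charge shared with the ring nitrogens through C1. It reasoned that the acyl group bearing the thienyl ring should draw further charge off through the ring. The forecaster concluded that O2 should be a fairly weak, soft oxygen donor. The forecaster argued that some of the anion's stabilization would be given up as charge concentrated on O2 at the transition state. It concluded that a real barrier should stand here.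

Other things would weigh on that height too. The forecaster expected help from the benzylic carbon because the ring would overlap with the p-like orbital at C6. It judged bromide a good leaving group. It assumed that contacts between the anion and the benzylic and ring hydrogens would be partly lost, adding a little to the climb. For the two lengths, the forecaster reasoned that a stabilized nucleophile should give a somewhat open benzylic transition state.

Now look at the drawing with me.

As drawn, the step is a displacement of halide from an alkyl halide by an aryloxide.

O2 carries the formal negative charge on the five-membered ring, and C6 carries Br7. O2-C6 forms and C6-Br7 breaks. With that in front of us, we can turn to the calculation, one quantity at a time.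

A neural network potential named OrbMol v2 yielded geometries and energies.

For everything below, the scale is gas-phase free energy (Grimme's treatment of low modes, 298 K, 1 atm), from the partners' complex, if nothing else is said.

Take the height, your first question. The reactants face a 13.7 kcal/mol barrier. On that height, the blind forecast of 14.0 kcal/mol for the barrier lies 0.3 kcal/mol over the calculated value. The path began from a single initial conformer.

Your second question concerns the bonds, and one definition helps here: GFN2-xTB provided both the charges and the Wiberg bond orders. The saddle point has O2-C6 with a bond order of 0.28 in the transition structure and C6-Br7 with a bond order of 0.50, beside C1-O2 with a bond order of 1.34.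

Now for the distances, taking the breaking bond as our next item. The fluorobenzyl bromide in the reactants carries C6-Br7 at 1.99 Å at the start of the path, and the saddle point has C6-Br7 of length 2.47 Å in the transition structure. The forecast of 2.36 Å for C6-Br7 is 0.11 Å shorter than the calculated value.

The remaining distance is the one between oxygen and the benzylic carbon. The product carries an O2-C6 distance of 1.45 Å at the path's end, and the saddle point has an O2-C6 separation of 2.07 Å at the transition state. The guess of 2.02 Å for O2-C6 is 0.05 Å shorter than the calculated value. The potential was trained to match ωB97M-V with def2-TZVPD.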